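Let me start with the drawing. `c1ccc([N-:6][N+:5]#[CH:1])cc1.Clc1cccc([C:7]#[N:3])c1>>Clc1cccc(-[c:7]2[n:6](-c3ccccc3)[n:5][cH:1][n:3]2)c1` On the left, N6 carries a phenyl ring and the formal negative charge. N5 beside it carries the formal positive charge and is triple-bonded to C1, and C1 holds a single hydrogen. In the other molecule, C7 is the carbon of the cyano group and is bonded to a benzene ring with a chlorine in the meta position. N3 is the cyano nitrogen at the open end. Now the right side. C1 is bonded to N3 and N6 is bonded to C7, so two bonds form: C1-N3 and N6-C7. The product has a five-membered ring of C1, N3, C7, N6 and N5. The phenyl ring stays on N6, the chlorine-bearing ring stays on C7, and the hydrogen stays on C1.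

The step drawn here, read from left to right, is a 1,3-dipolar cycloaddition of a nitrile imine to a cyano group.

I fix my questions now. How high is the barrier? How much energy does the step release? How far do these numbers differ from one level to another?

The saddle point and the minima on both sides were optimised at B3LYP-D3(BJ)/def2-SVP. That is my base. Unless something else is named, an energy here is an electronic energy at B3LYP-D3(BJ)/def2-SVP in the gas phase and a barrier is counted from the separated molecules. The calculation puts the climb to the saddle point at a barrier of 3.1 kcal/mol at B3LYP-D3(BJ)/def2-SVP in the gas phase, in electronic energy, above the separated molecules. For the full step I write down a reaction energy of -79.7 kcal/mol at B3LYP-D3(BJ)/def2-SVP in the gas phase, in electronic energy, between the separate, relaxed molecules of the two sides.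

Now I keep those structures. Every other level is a single point on them. I change the functional next and leave the basis set alone. Here I get a barrier of 2.8 kcal/mol at PBE0-D3(BJ)/def2-SVP//B3LYP-D3(BJ)/def2-SVP in the gas phase, in electronic energy, above the separated molecules. The full step comes out with a reaction energy of -90.6 kcal/mol at PBE0-D3(BJ)/def2-SVP//B3LYP-D3(BJ)/def2-SVP in the gas phase, in electronic energy, between the separate, relaxed molecules of the two sides. Set against B3LYP-D3(BJ)/def2-SVP, PBE0-D3(BJ)/def2-SVP//B3LYP-D3(BJ)/def2-SVP moves the barrier, counted from the separated molecules, by 0.3 kcal/mol: the two values count as about the same; both barriers are in electronic energy in the gas phase.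

Then I change functional and basis set both. The saddle point now stands at a barrier of 7.6 kcal/mol at ωB97M-V/def2-TZVP//B3LYP-D3(BJ)/def2-SVP in the gas phase, in electronic energy, above the separated molecules. For the full step I note a reaction energy of -83.0 kcal/mol at ωB97M-V/def2-TZVP//B3LYP-D3(BJ)/def2-SVP in the gas phase, in electronic energy, between the separate, relaxed molecules of the two sides. Set against B3LYP-D3(BJ)/def2-SVP, ωB97M-V/def2-TZVP//B3LYP-D3(BJ)/def2-SVP raises the barrier, counted from the separated molecules, by 4.5 kcal/mol; both barriers are in electronic energy in the gas phase.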